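`Br[C:2]([CH:6]=[CH2:7])=[CH2:3].C/[N:1]=[CH:4]/c1cc(F)cc(F)c1`

The bonds to make are C7-C4 and C3-N1, and I read them off this reaction: `Br[C:2]([CH:6]=[CH2:7])=[CH2:3].C/[N:1]=[CH:4]/c1cc(F)cc(F)c1>>C[N:1]1[CH2:3][C:2](Br)=[CH:6][CH2:7][C@H:4]1c1cc(F)cc(F)c1`. Two bonds form, then. In the same step C2-C3, C7-C6 and C4-N1 each drop to a single bond, and C6-C2 rises to a double bond. The bromine stays on C2, the methyl group stays on N1, and the aryl ring with its two fluorines stays on C4. Counting around N1, C3, C2, C6, C7 and C4, I get a six-membered ring in the product. As drawn, from left to right, this step is a hetero-Diels-Alder reaction of a diene with a heterodienophile.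

The calculation has one saddle point for this step, where the reacting atoms form a ring of six atoms, and its shape is exo. The saddle point and the minima on both sides were optimised at B3LYP-D3(BJ)/def2-SVP in the gas phase. Every other level I use is a single point on those geometries. I have questions to settle. How far does the barrier differ from level to level? How high is it at each one? What reaction energy goes with each?

What follows is electronic energy at B3LYP-D3(BJ)/def2-SVP in the gas phase, with each barrier counted from the separated molecules, wherever nothing else is named. I start with the level that keeps the functional and the basis set and leaves off the correction in the name. Going from B3LYP-D3(BJ)/def2-SVP to B3LYP/def2-SVP//B3LYP-D3(BJ)/def2-SVP, in electronic energy in the gas phase, raises the barrier, counted from the separated molecules, by 11.0 kcal/mol. Next, the level that changes the basis set alone. Going from B3LYP-D3(BJ)/def2-SVP to B3LYP-D3(BJ)/6-31G(d)//B3LYP-D3(BJ)/def2-SVP, in electronic energy in the gas phase, moves the barrier, counted from the separated molecules, by 0.3 kcal/mol: the two values count as about the same. Then the level that changes functional and basis set at once. Going from B3LYP-D3(BJ)/def2-SVP to M06-2X/def2-TZVP//B3LYP-D3(BJ)/def2-SVP, in electronic energy in the gas phase, raises the barrier, counted from the separated molecules, by 6.1 kcal/mol. Last, the level that changes the functional alone. Going from B3LYP-D3(BJ)/def2-SVP to PBE0-D3(BJ)/def2-SVP//B3LYP-D3(BJ)/def2-SVP, in electronic energy in the gas phase, lowers the barrier, counted from the separated molecules, by 1.9 kcal/mol.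

That settles the shifts. Now the barriers themselves, in the same order of levels. With the saddle point and the minima on both sides kept as optimised at B3LYP-D3(BJ)/def2-SVP, the barrier in electronic energy above the separated molecules in the gas phase comes to 14.1 kcal/mol at B3LYP-D3(BJ)/def2-SVP, 25.1 kcal/mol at B3LYP/def2-SVP, 14.4 kcal/mol at B3LYP-D3(BJ)/6-31G(d), 20.2 kcal/mol at M06-2X/def2-TZVP and 12.2 kcal/mol at PBE0-D3(BJ)/def2-SVP.

Now the two ends of the step. I begin at the geometry's own level and note a -31.8 kcal/mol reaction energy in electronic energy between the separate, relaxed molecules of the two sides at B3LYP-D3(BJ)/def2-SVP in the gas phase. Beside it I write a -22.4 kcal/mol reaction energy in electronic energy between the separate, relaxed molecules of the two sides at B3LYP/def2-SVP//B3LYP-D3(BJ)/def2-SVP in the gas phase. The next entry is a -31.1 kcal/mol reaction energy in electronic energy between the separate, relaxed molecules of the two sides at B3LYP-D3(BJ)/6-31G(d)//B3LYP-D3(BJ)/def2-SVP in the gas phase. Then comes a -31.9 kcal/mol reaction energy in electronic energy between the separate, relaxed molecules of the two sides at M06-2X/def2-TZVP//B3LYP-D3(BJ)/def2-SVP in the gas phase. The final entry is a -41.7 kcal/mol reaction energy in electronic energy between the separate, relaxed molecules of the two sides at PBE0-D3(BJ)/def2-SVP//B3LYP-D3(BJ)/def2-SVP in the gas phase.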